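`C[C:7](=[O:5])[SiH:9](C)C`

Si9-O5 has to be made and Si9-C7 has to be broken, and the drawing to read them from is `C[C:7](=[O:5])[SiH:9](C)C>>C[C:7][O:5][SiH:9](C)C`. The step drawn here, read from left to right, is a 1,2-shift of silicon from carbon to oxygen in an acylsilane. The molecule on the left is the acylsilane itself, an acetyl group joined directly to silicon. Its carbonyl carbon C7 carries a methyl group and is tied to O5 by a double bond and to Si9 by a single bond. Si9 carries two methyl groups and one hydrogen. The molecule on the right is a carbene, with O5 bridging C7 and Si9. C7-O5 drops to a single bond. C7 is left with two bonds as drawn, one to its methyl group and one to O5, and it bears no hydrogen. O5, a carbonyl oxygen with one partner on the left, has two partners on the right. Electronic energies in the gas phase are used throughout; only the level of the energy changes: the geometries are those of B3LYP-D3(BJ)/def2-SVP; by reaction energy is meant the difference between the reactant and the product, each at its lowest located minimum. This step's reaction energy reads 30.6 kcal/mol at B3LYP-D3(BJ)/def2-SVP and 27.6 kcal/mol at B3LYP-D3(BJ)/def2-TZVP: the reaction energy shifts by -3.0 kcal/mol. Over 105 counted steps of this class, the shift has a median of -3.7 kcal/mol, eight of ten from -4.2 kcal/mol to -3.3 kcal/mol; this step is among those counted and lies over that span. As to a further step of the class, the reaction energy at B3LYP-D3(BJ)/def2-TZVP is estimated as the one at B3LYP-D3(BJ)/def2-SVP less 3.7 kcal/mol, usually to within 0.5 kcal/mol, that span's farthest reach from its median; the margin is on the shift between the two levels alone, not on how accurate either level is. For this step the rule yields 30.6 kcal/mol less 3.7 kcal/mol, that is 26.9 kcal/mol; the value computed at B3LYP-D3(BJ)/def2-TZVP is 27.6 kcal/mol; the difference, 0.7 kcal/mol, is outside the margin.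

How often such an estimate holds was counted on some computed cases of the class; for further cases it may hold less often.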